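The drawing tells what sits where: in `Fc1cc(F)cc([C:10]([CH:9]=[C:5]=[O:1])=[O:2])c1.C[C:3]#[C:7]C>>C[c:3]1[o:2][c:10](-c2cc(F)cc(F)c2)[cH:9][c:5](=[O:1])[c:7]1C` a phenyl ring carrying two fluorines, each meta to the ring carbon attached to C10, sits on C10, and a methyl group sits on each of C3 and C7. The step drawn here, read from left to right, is a [4+2] cycloaddition of an alpha-oxoketene with an alkyne to a 4H-pyran-4-one.

Take the two molecules in turn. In `Fc1cc(F)cc([C:10]([CH:9]=[C:5]=[O:1])=[O:2])c1` the chain runs from the aryl ring through C10, which holds the ketone oxygen O2, to C9, which carries one hydrogen, and on to C5, which holds O1. C9 and C5 are joined by a double bond, and C5 and O1 by another, so C5 has two double bonds and carries no hydrogen. C10 also has no hydrogen: its three neighbours are O2, C9 and the aryl carbon. In `C[C:3]#[C:7]C`, C3 and C7 are joined by a triple bond, and each carries one methyl group and nothing else.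

Two bonds form: O2-C3 joins the ketone oxygen to one alkyne carbon, and C5-C7 joins the ketene carbon to the other. Within the oxoketene, O2-C10 drops to a single bond, C9-C5 drops to a single bond, and C10-C9 rises to a double bond. In the alkyne, C3-C7 goes from a triple bond to a double bond.

What is new in `C[c:3]1[o:2][c:10](-c2cc(F)cc(F)c2)[cH:9][c:5](=[O:1])[c:7]1C` is a six-membered ring of five carbons and one oxygen. O2 is now the ring oxygen, bonded to C3 and C10, and C5 is a ring carbon bearing O1 as its carbonyl oxygen, bonded to C7 and C9.

Electronic energies in the gas phase, barriers from the separated molecules; both levels on geometries from B3LYP-D3(BJ)/def2-SVP. 19.5 kcal/mol at B3LYP/def2-SVP, 12.6 kcal/mol at B3LYP-D3(BJ)/def2-SVP: this step's barrier moves by -6.9 kcal/mol between the two. The class's own record, 47 steps computed alike: a median move of -5.9 kcal/mol, eight of ten from -7.9 kcal/mol to -5.5 kcal/mol: this step lies inside that span. For a next step of this class computed alike: add the class's median to the barrier at B3LYP/def2-SVP and allow for 2.0 kcal/mol: so near the sum came to the barrier at B3LYP-D3(BJ)/def2-SVP in eight of ten or more of these steps. Tried on this step: 13.6 kcal/mol expected, 12.6 kcal/mol found at B3LYP-D3(BJ)/def2-SVP: off by 1.0 kcal/mol, inside the allowance. On the same geometries the more reliable ωB97M-V/def2-TZVP gives this step a barrier of 20.1 kcal/mol.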